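`O[C:4](O)=[O:5].C=[C:8]=[C:2]=O`

Two bonds have to be made in this case, C4-C8 and O5-C2, and none has to be broken outright. The partners are carbonic acid, `O[C:4](O)=[O:5]`, and a cumulated ketene, `C=[C:8]=[C:2]=O`. In the acid, C4 carries two hydroxyl groups and is doubly bonded to O5. In the cumulene, C8 is the central carbon: it is doubly bonded on one side to a terminal methylene group and on the other to C2, which is itself the carbonyl carbon. The product, `C=[C:8]1[C:2](=O)[O:5][C:4]1(O)O`, is a ring of four atoms as drawn, made up of C8, C2, O5 and C4. The methylene group remains outside the ring on C8, the carbonyl oxygen stays on C2, and both hydroxyl groups stay on C4.

The drawn structures also show what becomes of the two double bonds that supply the ring atoms. C4-O5 drops to a single bond. C2-C8 drops to a single bond as well. The whole change is `O[C:4](O)=[O:5].C=[C:8]=[C:2]=O>>C=[C:8]1[C:2](=O)[O:5][C:4]1(O)O`, and the reacting atoms form a ring of four atoms at the transition state.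

The drawings leave several matters open. Do the two new bonds close together or one after the other? Where on the path does the transition state lie? How high is the barrier? A discussion of these questions rests on quantities whose definitions need to be fixed once. For the bonding analysis, bond orders are Wiberg bond orders in the IAO basis and charges are IAO charges. For the energetics, energies are given in electronic energy at B3LYP-D3(BJ)/def2-SVP in the gas phase, unless something else is named, and a barrier is counted from the complex of the two partners.

The path is followed here from the reactant end, and the quantities to watch are the two distances across the future ring, from C4 to C8 and from O5 to C2. At the start of the relevant stretch the computed path is this: 1% into the stretch of the path in which the bonds change, the electronic energy at B3LYP-D3(BJ)/def2-SVP in the gas phase stands at 19.0 kcal/mol above the complex of the two partners; C4-C8 is 2.27 Å long (bond order 0.09), O5-C2 is 2.78 Å long (0.02).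

The next thing to locate is the top of the profile. According to the calculation, the transition state lies at 34% of the stretch of the path in which the bonds change. Its height comes out as a barrier of 35.3 kcal/mol in electronic energy above the complex of the two partners at B3LYP-D3(BJ)/def2-SVP in the gas phase. A single-point evaluation on the same geometries gives a barrier of 31.6 kcal/mol in electronic energy above the complex of the two partners at ωB97M-V/def2-TZVP//B3LYP-D3(BJ)/def2-SVP in the gas phase.

Beyond the transition state the question is how the carbon-oxygen closure stands beside the carbon-carbon one. A point near the middle of the stretch allows both contacts to be inspected side by side: 51% into the stretch of the path in which the bonds change, the electronic energy at B3LYP-D3(BJ)/def2-SVP in the gas phase stands at 33.1 kcal/mol above the complex of the two partners; C4-C8 is 1.57 Å long (bond order 0.81), O5-C2 is 2.25 Å long (0.26).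

What remains is the question of sequence, which the analysis of the bond orders over the entire path settles directly: along the path O5-C2 lags behind C4-C8.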